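`CS[C:1](=[S:5])[O:9][c:6]1ccccc1-c1cc(F)cc(F)c1`

C6-S5 and C6-O9 are the two bonds you have to find in `CS[C:1](=[S:5])[O:9][c:6]1ccccc1-c1cc(F)cc(F)c1>>CS[C:1]([S:5][c:6]1ccccc1-c1cc(F)cc(F)c1)=[O:9]`. As drawn, from left to right, this step is a 1,3 shift of an aryl group from oxygen to sulfur in O-aryl thiono compounds. Which of the two is new on the product side? C6-S5 forms, and C6-O9 breaks. Now, what is each molecule? On the left you have a central carbon, C1, with three partners: a sulfur that bears a methyl group, S5 through a double bond, and O9 through a single bond. O9 has a second partner, C6, a carbon of a benzene ring, and S5 has no other partner. On the right, C1 again has three partners: the methyl-bearing sulfur, O9 and S5. Here S5 is the atom with two partners, C1 and C6, and O9 is bonded to C1 alone. What has to happen at C1? O9-C1 rises to a double bond, and C1-S5 drops to a single bond. And what is around C6? It has two ring neighbours, and it bears no hydrogen. One of those neighbours carries hydrogen, and the other carries a second benzene ring through a single carbon-carbon bond, which places that ring ortho to C6. Where are the fluorines? You find two fluorine atoms on the second ring, each meta to the carbon that links the two rings. Neither molecule carries a formal charge.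

Reaction energies are differences between the reactant and the product, each at its lowest located minimum; the two levels differ in how the energy is computed, not in the structures: the geometries are those of B3LYP-D3(BJ)/def2-SVP; the energies are electronic, in the gas phase. This step's reaction energy is -11.9 kcal/mol at B3LYP-D3(BJ)/def2-SVP and -13.6 kcal/mol at ωB97M-V/def2-TZVP; that is a shift of -1.7 kcal/mol. Over 253 counted steps of this class, the shift has a median of -1.4 kcal/mol, eight of ten from -1.9 kcal/mol to -1.0 kcal/mol; this step, one of those counted, lies inside that span. Given a further step of the class, its reaction energy at B3LYP-D3(BJ)/def2-SVP less 1.4 kcal/mol stands for the one at ωB97M-V/def2-TZVP, allowing 0.5 kcal/mol, as far as that span reaches from the median; it is the shift's spread that the margin measures: how near either level comes to the true value is another matter. Applied to this step, the rule turns -11.9 kcal/mol into -13.3 kcal/mol (less 1.4 kcal/mol); at ωB97M-V/def2-TZVP the calculation gives -13.6 kcal/mol; the two values lie 0.3 kcal/mol apart, inside the margin; taken over unchanged, the value at B3LYP-D3(BJ)/def2-SVP would lie 1.7 kcal/mol from the one at ωB97M-V/def2-TZVP.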